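I start with what is drawn. The reactant is `CC1=C(N)N(C)C(=O)C1`, with labels `C[C:1]1=[C:8](N)[N:2](C)[C:9](=O)C1`. It is a ring of five atoms. C1 carries a methyl group and is double-bonded to C8. C8 carries an amino group and is joined to the ring nitrogen N2. N2 carries a methyl group and is joined to the carbonyl carbon C9. A methylene group links C9 back to C1.

The product is `C/[N:2]=[C:8](\N)[C:1]1(C)C[C:9]1=O`. Now C1 sits in a ring of three atoms with the methylene group and C9. So C9-C1 forms. N2-C9 breaks. N2-C8 rises to a double bond. C8-C1 drops to a single bond. The reacting atoms C1, C8, N2 and C9 make a ring of four atoms at the transition state. The carbonyl carbon leaves nitrogen and lands on carbon.

What would one expect from the structures alone? The forecaster reasoned that the reactant gives up its amide stabilization for a small ring with a carbonyl in it. It reasoned that the product should therefore lie above the reactant, so the transition state was expected to be late. The forecaster argued that C9 could not come close to C1 while still bound to N2. It expected N2-C9 to change before C9-C1. The forecaster pictured a stretch of bond breaking and then the ring closure, which it thought of as two stages through one saddle point. The forecaster thought the barrier would reflect stabilization lost ahead of any compensating bond.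

Now I walk the path. Two conventions come in here: energies are given in electronic energy at B3LYP-D3(BJ)/def2-SVP in the gas phase, unless something else is named, and a barrier is counted from the minimum at the reactant end of the path. Also, the bond orders are of Wiberg's kind, in the IAO basis.

I look at the four reacting atoms at the reactant end. The calculation gives this starting position: 1% into the stretch of the path in which the bonds change, the electronic energy at B3LYP-D3(BJ)/def2-SVP in the gas phase stands at 21.2 kcal/mol above the minimum at the reactant end of the path; C9-C1 is 2.29 Å long (bond order 0.01), N2-C9 is 1.43 Å long (1.02).

Next I ask where the top is. By the calculation, the transition state lies at 75% of the stretch of the path in which the bonds change. On the position: the blind forecast that the transition state would be late holds: judged by how far the bond changes have come, the transition state is late.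

How high is the top? The calculation gives a barrier of 66.1 kcal/mol in electronic energy above the minimum at the reactant end of the path at B3LYP-D3(BJ)/def2-SVP in the gas phase. On the same geometry it gives a barrier of 66.6 kcal/mol in electronic energy above the minimum at the reactant end of the path at ωB97M-V/def2-TZVP//B3LYP-D3(BJ)/def2-SVP in the gas phase. On the height: the blind forecast of 52.0 kcal/mol for the barrier in electronic energy above the minimum at the reactant end of the path at B3LYP-D3(BJ)/def2-SVP in the gas phase came out 14.1 kcal/mol too low.

Then I look at each of the two bonds at C9. For the amide bond, N2-C9 is half changed at 58% of the stretch of the path in which the bonds change. For the ring-closing bond, C9-C1 is half changed at 72% of that stretch. On the sequence: the blind forecast that N2-C9 would change before C9-C1 along the path has the numbers leaning for it: they put N2-C9 ahead, though not by enough on every measure for a firm call. On the shape of the path: the forecast that the path would run in two stages does not hold: the path runs in one stage.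

What remains is the product end, where I check the small ring and the distance of C9 from nitrogen. By the calculation, 98% into the stretch of the path in which the bonds change, the electronic energy at B3LYP-D3(BJ)/def2-SVP in the gas phase stands at 57.5 kcal/mol above the minimum at the reactant end of the path; C9-C1 is 1.54 Å long (bond order 0.84), N2-C9 is 2.39 Å long (0.08).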